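A: Read the reactant `C[CH2:1][O:4][CH2:8][N:7]=O` as drawn. C1 is the methylene carbon of an ethyl group and is bonded to the ether oxygen O4. O4 is bonded to a second methylene carbon, C8, and C8 bears the nitroso nitrogen N7.

B: And the products?

A: `[O:4]=[CH2:8]` and `C[CH2:1][N:7]=O`. Between the two drawings C1-N7 forms, C1-O4 breaks and C8-N7 breaks, while C8-O4 rises to a double bond. The four reacting atoms form a ring of four at the transition state.

B: What would one say without a computer?

A: The forecaster reasoned that a saturated carbon would have to be bound to oxygen and nitrogen at once, with no lone pair or pi system of its own to support the bridge. It expected the barrier to be large for that reason. The forecaster thought the nitroso group would help somewhat, since its pi system could accept density.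

B: The geometry?

A: The forecaster pictured a dissociative arrangement. It reasoned that O4 should leave C1 readily once its bond to C8 was gaining double-bond character, so that the breaking bond should already be long. The new bond to N7 was expected to be longer still and only beginning. By shares of change in bond order, the forecaster concluded that the breaking bond would be the further along of the two.

The RGD1 data set reports no path followed from this saddle point at a DFT level; it assigned the saddle point to this reaction with a trained classifier. The saddle point and the energies are the set's: electronic energies at B3LYP-D3/TZVP in the gas phase, each side as the set optimised it, each molecule on its own. Ours, at B3LYP-D3(BJ)/def2-SVP on the set's geometries, are the bond orders (Wiberg, IAO basis) and the IAO charges.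

B: How long are the three bonds at the saddle point?

A: The optimised structure has lengths of 2.15 Å for C1-N7 and 2.12 Å for C1-O4 and 1.58 Å for C8-N7 at the transition state.

B: Against the forecast?

A: For the new bond, the forecast of 2.15 Å for C1-N7 came out exactly right, which counts as a hit. The forecast of 2.02 Å for C1-O4 came out 0.10 Å too short, which counts as a hit.

B: Two of those distances lie close. Do the bond orders separate them?

A: The analysis assigns a C1-N7 bond order of 0.37 and a C1-O4 bond order of 0.37. The shares of change are a separate count: C1-N7 has made 36% of its change in bond order, and C1-O4 has made 61% of its change in bond order.

B: So which of the two has come further?

A: On that pair, the forecast that C1-O4 would be further along than C1-N7 at the transition state holds: C1-O4 is further along than C1-N7 at the transition state; by the shares of their change, 61% for C1-O4 and 36% for C1-N7.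

B: What about the third bond?

A: C8-N7 has made 18% of its change in bond order, and the bond order of C1-O4 at the transition state, 0.37, is smaller than that of C8-N7, 0.80. Its neighbour in the ring shows a C8-O4 bond order of 1.16 at the transition state.

B: Where does the saddle point stand overall?

A: The three forming and breaking bonds have made 39% of their change in bond order on average, and the transition state is early.

B: Now the height.

A: The calculation finds a 54.2 kcal/mol barrier above the reactant. As to the number put forward beforehand, the blind forecast of 52.0 kcal/mol for the barrier came out 2.2 kcal/mol too low.

B: How do the two sides compare?

A: The products come with a reaction energy of 9.1 kcal/mol.

B: And the way back?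

A: It has a reverse barrier above the separate products that comes to 45.1 kcal/mol.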